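Take the bonds in `C[C:2](=[O:8])[CH-:7][N+:4]#[C:6]C1OCCO1>>C[c:2]1[o:8][c:6](C2OCCO2)[n:4][cH:7]1` one at a time. What has to be made? C6-O8, the one new bond, joins the carbonyl oxygen O8 to C6, the carbon at the end of the triple bond, which carries the dioxolane ring. What has to be broken? Nothing is drawn as broken outright, yet the drawing changes around the new ring. C2-O8 drops to a single bond. C7-C2 rises to a double bond. The C6-N4 triple bond of the reactant stands as a double bond in the product. Count the atoms O8, C2, C7, N4 and C6 and you have a five-membered ring in the product. As drawn, from left to right, this step is a ring closure of a C-acyl nitrile ylide to an oxazole.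

The saddle point of this closure and the minima on both sides were optimised at B3LYP-D3(BJ)/def2-SVP in the gas phase, and every other level you will meet is a single point on those structures. Two questions stay open. How high is the barrier at that level? And what does each of the others give for this saddle point? Energies are given in electronic energy at B3LYP-D3(BJ)/def2-SVP in the gas phase, unless something else is named, and a barrier is counted from the reactant at its lowest located minimum. At the geometry's own level, the closure of C6-O8 comes out with a 2.4 kcal/mol barrier in electronic energy above the reactant at its lowest located minimum at B3LYP-D3(BJ)/def2-SVP in the gas phase.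

Begin with the three levels whose names start like the geometry's own, one after another. The calculation assigns this saddle point a 2.5 kcal/mol barrier in electronic energy above the reactant at its lowest located minimum at B3LYP/6-31G(d)//B3LYP-D3(BJ)/def2-SVP in the gas phase. Beside it stands a 2.3 kcal/mol barrier in electronic energy above the reactant at its lowest located minimum at B3LYP-D3(BJ)/6-31G(d)//B3LYP-D3(BJ)/def2-SVP in the gas phase. Next in line comes a 2.7 kcal/mol barrier in electronic energy above the reactant at its lowest located minimum at B3LYP-D3(BJ)/def2-TZVP//B3LYP-D3(BJ)/def2-SVP in the gas phase. Then come two levels with other names. Here the ring closure has a 3.2 kcal/mol barrier in electronic energy above the reactant at its lowest located minimum at M06-2X/6-311+G(d,p)//B3LYP-D3(BJ)/def2-SVP in the gas phase. The final level of the set gives a 2.9 kcal/mol barrier in electronic energy above the reactant at its lowest located minimum at ωB97X-D/def2-TZVP//B3LYP-D3(BJ)/def2-SVP in the gas phase.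

Now the product side. What energy separates reactant and product? At the geometry's own level the step comes to a -38.9 kcal/mol reaction energy in electronic energy between the separate, relaxed molecules of the two sides at B3LYP-D3(BJ)/def2-SVP in the gas phase. From the group of three you get a -40.6 kcal/mol reaction energy in electronic energy between the separate, relaxed molecules of the two sides at B3LYP/6-31G(d)//B3LYP-D3(BJ)/def2-SVP in the gas phase and a -39.9 kcal/mol reaction energy in electronic energy between the separate, relaxed molecules of the two sides at B3LYP-D3(BJ)/6-31G(d)//B3LYP-D3(BJ)/def2-SVP in the gas phase. The group's third member gives a -36.9 kcal/mol reaction energy in electronic energy between the separate, relaxed molecules of the two sides at B3LYP-D3(BJ)/def2-TZVP//B3LYP-D3(BJ)/def2-SVP in the gas phase. The two other levels give a -45.4 kcal/mol reaction energy in electronic energy between the separate, relaxed molecules of the two sides at M06-2X/6-311+G(d,p)//B3LYP-D3(BJ)/def2-SVP in the gas phase and a -44.5 kcal/mol reaction energy in electronic energy between the separate, relaxed molecules of the two sides at ωB97X-D/def2-TZVP//B3LYP-D3(BJ)/def2-SVP in the gas phase.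

Back to the barrier. How far does each level stand from the geometry's own? Take them in the order you have just heard. To begin, in electronic energy in the gas phase, the change from B3LYP-D3(BJ)/def2-SVP to B3LYP/6-31G(d)//B3LYP-D3(BJ)/def2-SVP moves the barrier, counted from the reactant at its lowest located minimum, by 0.1 kcal/mol, which counts as about the same. Next, in electronic energy in the gas phase, the change from B3LYP-D3(BJ)/def2-SVP to B3LYP-D3(BJ)/6-31G(d)//B3LYP-D3(BJ)/def2-SVP moves the barrier, counted from the reactant at its lowest located minimum, by 0.1 kcal/mol, which counts as about the same. Staying with the group of three, in electronic energy in the gas phase, the change from B3LYP-D3(BJ)/def2-SVP to B3LYP-D3(BJ)/def2-TZVP//B3LYP-D3(BJ)/def2-SVP moves the barrier, counted from the reactant at its lowest located minimum, by 0.3 kcal/mol, which counts as about the same. Among the two other levels, in electronic energy in the gas phase, the change from B3LYP-D3(BJ)/def2-SVP to M06-2X/6-311+G(d,p)//B3LYP-D3(BJ)/def2-SVP moves the barrier, counted from the reactant at its lowest located minimum, by 0.8 kcal/mol, which counts as about the same. And to close, in electronic energy in the gas phase, the change from B3LYP-D3(BJ)/def2-SVP to ωB97X-D/def2-TZVP//B3LYP-D3(BJ)/def2-SVP moves the barrier, counted from the reactant at its lowest located minimum, by 0.5 kcal/mol, which counts as about the same.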